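How far along its path does the saddle point of this step lie, and where does that stand among the steps of its own kind?

Let us begin at the reactant end of the path, with the two molecules side by side and every bond still as drawn. The reaction is `CC(=O)[N-:8]/[N+:3](C)=[N:2]/C.COC(=O)[CH:5]=[CH2:1]>>COC(=O)[C@@H:5]1[N:8](C(C)=O)[N:3](C)[N:2](C)[CH2:1]1`.

The step drawn here, read from left to right, is a 1,3-dipolar cycloaddition of an azimine to an alkene.

Take the azimine, `CC(=O)[N-:8]/[N+:3](C)=[N:2]/C`. It is a chain of three nitrogens. N8 stands at one end, carries an acetyl group and bears the formal negative charge. N3 stands in the middle, carries a methyl group and bears the formal positive charge. N2 stands at the other end, carries a methyl group of its own and is joined to N3 by a double bond. The two ends of the chain, N8 and N2, are the atoms that take up new bonds.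

Now the alkene, `COC(=O)[CH:5]=[CH2:1]`, which is methyl acrylate. Its double bond joins C1, a methylene end with two hydrogens and no other group, to C5, which carries one hydrogen and the methyl ester group. So the carbonyl carbon of the ester stands directly on C5, just as the carbonyl carbon of the acetyl group stands directly on N8. These two substituted atoms, N8 and C5, are the pair that becomes bonded, while the methyl-bearing N2 meets the unsubstituted C1.

Read across the arrow. N2-C1 forms, a new bond. N8-C5 forms, a new bond. These are the two bonds that form, and no bond breaks outright. N2-N3 drops to a single bond, and C1-C5 drops to a single bond.

The product, `COC(=O)[C@H:5]1[CH2:1][N:2](C)[N:3](C)[N:8]1C(C)=O`, holds a five-membered ring whose atoms run C5, N8, N3, N2, C1 and back to C5, with the three nitrogens in a row. N8 keeps its acetyl group, N3 and N2 keep a methyl group each, and C5 keeps its ester group and its hydrogen. C1 is now a ring methylene. The formal charges of the azimine are gone, and C5 is drawn as a stereocentre.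

Between these two ends lies the saddle point, which has the endo shape, with the ester carbonyl group s-cis to the reacting C1-C5 double bond. The path runs from it down to both ends, and the two bonds to watch there are N2-C1 and N8-C5.

Counted from the complex of the two partners, the energies are electronic, at B3LYP-D3(BJ)/def2-SVP in the gas phase; how far a bond has come is measured by the share made of its change in Wiberg bond order from end to end of the path.

This step's barrier is 12.4 kcal/mol and its reaction energy -22.3 kcal/mol.

At the saddle point N2-C1 measures 1.88 Å (bond order 0.53) and N8-C5 measures 2.32 Å (bond order 0.24).

There the two forming bonds have come 39% of their way on the mean; in its class, 45 steps computed alike, the median is 39% and eight of ten lie between 35% and 41%: this step lies inside that span.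

Up to a reaction energy of -26.9 kcal/mol, their median, these steps make up the more downhill half, with saddle points at a median of 38%; the other half at 40%: in this class the bonds have come less far at the saddle points of the more downhill steps; this step is of the less downhill half.

Its class beside two others computed alike, in the order of their median reaction energies; each gives that median and the median of how far the bonds have come at the saddle points: a diimide reduction of an alkene, 222 steps: -71.4 kcal/mol, 21%; this step's class, 45 steps: -26.9 kcal/mol, 39%; a [2+2] cycloreversion of a beta-lactam to an alkene and an isocyanate, 34 steps: +13.8 kcal/mol, 66%.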